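What did the forecaster have to work with? Only the drawn reaction `C[CH:2](O[C:9](O)=[O:8])[C:4](=O)[OH:3]>>C[CH:2]1O[C:9]1(O)[OH:8].O=[C:4]=[O:3]`, the list of bonds that change, and the method. It saw no length, no bond order and no energy.

What do the structures show? The reactant `C[CH:2](O[C:9](=[O:8])O)[C:4](=O)[OH:3]` carries a carboxylic acid group and a carbonic acid monoester group on the same carbon, C2. On the product side stand `C[CH:2]1O[C:9]1(O)[OH:8]`, a three-membered ring bearing two hydroxyl groups, and `O=[C:4]=[O:3]`. Between the two pictures C2-C9 forms and O8-H3 forms, while C2-C4 breaks and O3-H3 breaks.

How high would the barrier be? The forecaster reasoned that the electron pair left on C2 would have no pi acceptor next to it. It expected C2 to have to bend towards C9 at a very acute angle. It also thought that C9 would be a poor electrophile until O8 carries the proton. From these three points the forecaster concluded that the barrier should be high.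

Where would the proton sit? The forecaster argued that protonating O8 should activate C9, so that H3 would be essentially on O8 at the transition state. Its guessed O8-H3 length was that of a finished bond.

How close would the two carbons be? The forecaster pictured C2-C4 as strongly stretched and expected ring closure to be in progress. It therefore guessed a C2-C9 distance between its estimates for reactant and product.

What look would the transition state have? The forecaster reasoned that a proton already handed over and a largely detached carbon dioxide should mean a late transition state.

The energies are electronic energies at B3LYP-D3/TZVP in the gas phase, each side as the set optimised it, each molecule on its own: the energies and the saddle point come from the RGD1 data set, which assigned the saddle point to this reaction with a trained classifier and reports no path followed from it at a DFT level. Ours are the bond orders (Wiberg, IAO basis) and the IAO charges, at B3LYP-D3(BJ)/def2-SVP on the set's geometries.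

Where is the proton at the saddle point? The optimised structure has O8-H3 at 1.02 Å at the transition state and O3-H3 at 1.51 Å. On the new bond to oxygen: the forecast of 1.02 Å for O8-H3 was exactly right, which counts as a hit.

How do the carbon atoms stand? The same geometry shows C2-C9 at 1.91 Å and C2-C4 at 2.06 Å. The forecast of 1.85 Å for C2-C9 was 0.06 Å too short, which counts as a hit.

How far has each bond come? For the two bonds to hydrogen, O8-H3 stands at 76% of its change in bond order, and O3-H3 stands at 76% of its change in bond order. For the two bonds at C2, C2-C9 stands at 40% of its change in bond order, and C2-C4 stands at 57% of its change in bond order. At the transition state, C2-C9 is less advanced than O8-H3, and at the transition state, C2-C4 is less advanced than O3-H3. On average the four forming and breaking bonds stand at 62% of their change in bond order at the transition state. As to the position of the saddle point, the blind forecast that the transition state would be late holds: the saddle point is late.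

What do the energies say? The calculation finds a reaction energy that comes to 28.9 kcal/mol. The back reaction has a reverse barrier of 40.0 kcal/mol above the separate products. In the forward direction the saddle point stands at a barrier of 68.9 kcal/mol above the reactant. For this height, the blind forecast of 70.0 kcal/mol for the barrier was 1.1 kcal/mol too high, which counts as a hit.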